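Let us start with what is on the board. We have `CC(C)[C:3]#[N+:5][O-:2]`: C3 carries an isopropyl group, is triply bonded to N5, and N5 bears the formal positive charge while O2 bears the negative one. Its partner is `C/[CH:4]=[CH:9]/CO`, an alkene with C4 and C9 across the double bond; C4 holds a methyl group and C9 holds a hydroxymethyl group, and the two groups lie on opposite sides of the double bond as drawn.

The product is `CC(C)[C:3]1=[N:5][O:2][C@H:4](C)[C@H:9]1CO`. Reading it against the two starting molecules, C3-C9 forms and O2-C4 forms, so the isopropyl-bearing carbon ends up next to the carbon with the hydroxymethyl group, and the oxygen ends up on the carbon with the methyl group. In the drawings C3-N5 drops to a double bond and C9-C4 drops to a single bond. At the saddle point the reacting atoms form a ring of five atoms.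

Now we need an energy, and with it a convention: what follows is electronic energy at B3LYP-D3(BJ)/def2-SVP in the gas phase wherever nothing else is named, with each barrier counted from the separated molecules. The saddle point and the minima on both sides were optimised there; each other level is a single point on those structures.

How high is the barrier at the geometry's own level? For this we get a barrier of 8.1 kcal/mol in electronic energy above the separated molecules at B3LYP-D3(BJ)/def2-SVP in the gas phase.

What do the other levels make of the same saddle point? We take them name by name. The nearest relative by name yields a barrier of 16.1 kcal/mol in electronic energy above the separated molecules at B3LYP/6-31G(d)//B3LYP-D3(BJ)/def2-SVP in the gas phase. Next on the board we write a barrier of 8.9 kcal/mol in electronic energy above the separated molecules at PBE0-D3(BJ)/def2-SVP//B3LYP-D3(BJ)/def2-SVP in the gas phase. Then there is a barrier of 12.1 kcal/mol in electronic energy above the separated molecules at ωB97X-D/def2-SVP//B3LYP-D3(BJ)/def2-SVP in the gas phase. The fourth entry is a barrier of 13.4 kcal/mol in electronic energy above the separated molecules at ωB97M-V/def2-TZVP//B3LYP-D3(BJ)/def2-SVP in the gas phase.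

And what does each level say about the energy of the ring closure as a whole? At the geometry's own level the calculation finds a reaction energy of -45.0 kcal/mol in electronic energy between the separate, relaxed molecules of the two sides at B3LYP-D3(BJ)/def2-SVP in the gas phase. In the same order as above, we write a reaction energy of -39.6 kcal/mol in electronic energy between the separate, relaxed molecules of the two sides at B3LYP/6-31G(d)//B3LYP-D3(BJ)/def2-SVP in the gas phase. Then we have a reaction energy of -51.2 kcal/mol in electronic energy between the separate, relaxed molecules of the two sides at PBE0-D3(BJ)/def2-SVP//B3LYP-D3(BJ)/def2-SVP in the gas phase. After that stands a reaction energy of -51.4 kcal/mol in electronic energy between the separate, relaxed molecules of the two sides at ωB97X-D/def2-SVP//B3LYP-D3(BJ)/def2-SVP in the gas phase. The list closes with a reaction energy of -50.9 kcal/mol in electronic energy between the separate, relaxed molecules of the two sides at ωB97M-V/def2-TZVP//B3LYP-D3(BJ)/def2-SVP in the gas phase.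

How far does each barrier stand from the one at the geometry's own level? Set against B3LYP-D3(BJ)/def2-SVP, B3LYP/6-31G(d)//B3LYP-D3(BJ)/def2-SVP raises the barrier, counted from the separated molecules, by 8.0 kcal/mol, both in electronic energy in the gas phase. Set against B3LYP-D3(BJ)/def2-SVP, PBE0-D3(BJ)/def2-SVP//B3LYP-D3(BJ)/def2-SVP moves the barrier, counted from the separated molecules, by 0.8 kcal/mol, which counts as about the same, both in electronic energy in the gas phase. Set against B3LYP-D3(BJ)/def2-SVP, ωB97X-D/def2-SVP//B3LYP-D3(BJ)/def2-SVP raises the barrier, counted from the separated molecules, by 4.0 kcal/mol, both in electronic energy in the gas phase. Set against B3LYP-D3(BJ)/def2-SVP, ωB97M-V/def2-TZVP//B3LYP-D3(BJ)/def2-SVP raises the barrier, counted from the separated molecules, by 5.3 kcal/mol, both in electronic energy in the gas phase.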